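`C[C:1](C)([CH2:4]C1CCCC1)[N+:9](=[O:5])[O-:8]`

C1 carries two methyl groups and the nitro group through N9, and its remaining neighbour is C4, a methylene carbon whose other substituent is a cyclopentyl ring: `C[C:1](C)([CH2:4]C1CCCC1)[N+:9](=[O:5])[O-:8]>>C[C:1](C)=[CH:4]C1CCCC1.[N:9](=[O:5])[OH:8]`. The step drawn here, read from left to right, is a five-centre loss of nitrous acid from a nitroalkane. Start with the reactant, a tertiary nitroalkane, `C[C:1](C)([CH2:4]C1CCCC1)[N+:9](=[O:5])[O-:8]`. C1 has no hydrogen of its own. In the nitro group, N9 has the formal positive charge, O5 is drawn double-bonded to it, and O8 is drawn single-bonded to it with the formal negative charge. The hydrogen that changes partner is H4, one of the two on C4, and its new partner is O8. Two bonds break, H4-C4 and C1-N9, and one forms, H4-O8. Two molecules come out. One is the alkene `C[C:1](C)=[CH:4]C1CCCC1`, where C4-C1 rises to a double bond: C1 now bears just the two methyl groups besides C4, and C4 bears the cyclopentyl ring and one hydrogen. The other is nitrous acid, `[O:5]=[N:9][OH:8]`, with the former H4 now on O8 and N9 neutral. Counted from the reactant at its lowest located minimum: electronic energies, gas phase, geometries from B3LYP-D3(BJ)/def2-SVP throughout. From B3LYP-D3(BJ)/def2-SVP to B3LYP-D3(BJ)/def2-TZVP this step's barrier goes from 42.8 kcal/mol to 40.0 kcal/mol: by -2.8 kcal/mol. The median move among 94 steps of its class computed alike is -1.6 kcal/mol; eight of ten moves range from -2.5 kcal/mol to -0.7 kcal/mol: this step lies under the lower end of that span. What carries over to a next step computed alike is the barrier at B3LYP-D3(BJ)/def2-SVP plus the class's median, with an allowance of 0.9 kcal/mol, as an estimate of the barrier at B3LYP-D3(BJ)/def2-TZVP: eight of ten or more of the steps counted came within the allowance. The bare distance between this step's two barriers is 2.8 kcal/mol; the median puts the sum at 41.2 kcal/mol, a distance of 1.2 kcal/mol: outside the allowance. None of the 94 steps counted is this step.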